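A student asks: for the step `COC(=O)[C:9]1=[CH:1][C@@H:4]2[C@@](C)(Cl)C[C@H:2]1[O:6][C:5]2=O>>COC(=O)[C:9]1=[CH:2]C[C@](C)(Cl)[CH:4]=[CH:1]1.O=[C:5]=[O:6]`, how high is the barrier, how long are the two breaking bonds at the transition state, and where along the path does that state sit?

The forecaster thought straight away that the bridge of C5 and O6 would leave whole, as carbon dioxide. As drawn, from left to right, this step is a retro-Diels-Alder loss of carbon dioxide from the bicyclic adduct of a 2-pyrone and an alkene.

Read the drawing with care. The carbocycle has six ring atoms: C9, C1, C4, the carbon with the methyl group and the chlorine, a methylene carbon, and C2. C9 carries the ester group and is double-bonded to C1. C4 and C2 are the bridgeheads, joined across the ring by a two-atom bridge: C4 is bonded to the carbonyl carbon C5, C5 to O6, and O6 to C2. Two bonds break, C4-C5 and C2-O6. In the same step C1-C9 drops to a single bond, while C4-C1, C9-C2 and O6-C5 each rise to a double bond. The methyl group and the chlorine stay on their carbon.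

What would someone with only these structures say about the height? The forecaster reasoned that carbon dioxide would be an exceptionally stable unit to lose. It concluded that the step should have a strong driving force. The forecaster argued that the product ring would not be a fully conjugated one, so the barrier should stand above those of extrusions that end in such a ring.

The forecaster expected the two breaking bonds to stretch unequally. The forecaster reasoned that C2-O6 would be the weaker and more polarizable bond, and that conjugation growing toward C9 would help it along. It expected C2-O6 to be the longer of the two at the transition state, and C4-C5 should trail it. The forecaster concluded that the driving force should place the transition state about midway along the path.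

Now the height of the climb. Barriers are counted from the reactant at its lowest located minimum; unless something else is named they are given in electronic energy, in the gas phase, at ωB97M-V/def2-TZVP//B3LYP-D3(BJ)/def2-SVP. In the calculation, keeping the structures of the saddle point and of the minima on both sides as B3LYP-D3(BJ)/def2-SVP gave them, the barrier in electronic energy above the reactant at its lowest located minimum in the gas phase is 31.9 kcal/mol at B3LYP-D3(BJ)/def2-SVP, 38.2 kcal/mol at M06-2X/6-311+G(d,p), 38.7 kcal/mol at M06-2X/def2-TZVP, 37.1 kcal/mol at PBE0-D3(BJ)/def2-SVP and 38.3 kcal/mol at ωB97M-V/def2-TZVP. The blind forecast of 30.0 kcal/mol for the barrier in electronic energy above the reactant at its lowest located minimum at ωB97M-V/def2-TZVP//B3LYP-D3(BJ)/def2-SVP in the gas phase lies 8.3 kcal/mol under the calculated value.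

How much does a surrounding medium move this climb? For the polar case, going from the gas phase to the SMD (solvation model based on density) continuum model of acetonitrile at B3LYP-D3(BJ)/def2-SVP, in electronic energy, moves the barrier, counted from the reactant at its lowest located minimum, by 0.7 kcal/mol, which counts as about the same. For the nonpolar case, going from the gas phase to the SMD (solvation model based on density) continuum model of toluene at B3LYP-D3(BJ)/def2-SVP, in electronic energy, moves the barrier, counted from the reactant at its lowest located minimum, by 0.3 kcal/mol, which counts as about the same.

Turn to the geometry. One breaking bond runs from C4-C5 measuring 1.54 Å at the reactant end of the path to C4-C5 measuring 1.84 Å at the transition state. For that distance, the forecast of 2.05 Å for C4-C5 is 0.21 Å longer than the calculated value. The other breaking bond runs from C2-O6 measuring 1.45 Å at the reactant end of the path to C2-O6 measuring 2.11 Å at the transition state. The forecast of 2.15 Å for C2-O6 is 0.04 Å longer than the calculated value and counts as a hit.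

A scale is needed next, and the bond orders are of Wiberg's kind, in the IAO basis and the charges are IAO charges, at B3LYP-D3(BJ)/def2-SVP. The two breaking bonds stand at C4-C5 with a bond order of 0.54 at the transition state and C2-O6 with a bond order of 0.30. Around the ring the calculation has C4-C1 with a bond order of 1.30, C9-C2 with a bond order of 1.36 and C1-C9 with a bond order of 1.38. In the departing unit stands O6-C5 with a bond order of 1.51.

Charges are the next stop. The computed path carries a charge of -0.34 e on O6 at the reactant end of the path and then a charge of -0.42 e on O6 at the transition state. At the other end of the breaking carbon-oxygen bond it carries a charge of 0.08 e on C2 at the reactant end of the path and then a charge of 0.08 e on C2 at the transition state.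

How far have the two breaking bonds come? C4-C5 has made 42% of its change in bond order, and C2-O6 has made 67% of its change in bond order. C2-O6 is further along than C4-C5 at the transition state. The two breaking bonds have made 54% of their change in bond order on average at the transition state, with a synchronicity of 0.77 at the transition state. Along the path the bonds change in one stage. On where the transition state stands along the path, the blind forecast that the transition state would be central holds: this is a central transition state.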